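Bonds to make and break, read off the drawn step: `Fc1cc(F)cc([C:6](/[CH:1]=[CH:5]\[CH:9]=[CH2:3])=[CH2:2])c1>>Fc1cc(F)cc([C:6]2=[CH:1][CH:5]=[CH:9][CH2:3][CH2:2]2)c1`. The step drawn here, read from left to right, is a 6 pi electrocyclic ring closure. C3-C2 is the one new bond to make, and nothing has to break outright: every other change is a change of bond order along one chain of six carbons. In the reactant that chain runs C2, C6, C1, C5, C9, C3, an open line with double bonds at C6-C2, C5-C1 and C3-C9 and single bonds at C1-C6 and C9-C5, so three double bonds alternate with two single ones. C2 and C3 are the two ends of the chain, each a methylene carbon with two hydrogens and no other group, and four carbons stand between them. C1, C5 and C9 each bear one hydrogen. C6 is the one substituted carbon of the chain: it carries a phenyl ring with fluorine at both meta positions, and neither fluorine stands on a reacting atom. The double bond C5-C1 is drawn with C6 and C9 cis across it, which puts the two chain ends on the same side of that bond. Now the changes. C3-C2 forms. C6-C2, C5-C1 and C3-C9 each drop to a single bond. C1-C6 and C9-C5 each rise to a double bond. No carbon-hydrogen bond changes. The product is a cyclohexadiene: a new ring of six carbons closed by C3-C2, with C2 and C3 now neighbouring methylene carbons of that ring and C6 bearing the difluorophenyl ring as its substituent. Counted from the reactant at its lowest located minimum; in this class one molecule passes through the saddle point; all at B3LYP-D3(BJ)/def2-SVP, geometries and harmonic frequencies too, as an ideal gas at 298.15 K and 1 atm. A Gibbs free energy of activation adds to the electronic barrier the changes in zero-point energy, thermal enthalpy and, times minus the temperature, entropy. This reaction's barrier: 23.8 kcal/mol in electronic energy, 24.8 kcal/mol in free energy; the correction is +1.0 kcal/mol. One molecule keeps its translation and nearly all its rotation: the entropy term alone comes to +1.7 kcal/mol. In the 173 reactions counted for this class the median correction is +0.8 kcal/mol, four in five from 0.0 kcal/mol to +1.3 kcal/mol; here it lies inside that range. Adding 0.8 kcal/mol to the electronic barrier of each of these reactions gave the one in free energy to within 0.8 kcal/mol in at least four cases in five: the margin to keep. 23.8 kcal/mol plus 0.8 kcal/mol makes 24.6 kcal/mol; computed: 24.8 kcal/mol; the gap, 0.2 kcal/mol, lies inside the margin.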